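I start with what is drawn. The first partner is `[CH:8]#[N+:3][O-:7]`, three heavy atoms in a row, with C8 bearing a hydrogen, N3 carrying the positive formal charge and O7 the negative one. The second partner is `O=C1CCC[CH:2]=[C:9]1Cl`, a six-membered ring with a ketone. Its ring double bond is C9-C2. C9 sits next to the carbonyl carbon and carries the chlorine. C2 carries a hydrogen and is joined to a methylene group.

Now the bonds. C8-C9 forms. O7-C2 forms. The reacting atoms close a ring of five atoms, and I arrive at `O=C1CCC[C@@H:2]2[O:7][N:3]=[CH:8][C@:9]12Cl`, where C9 has four non-hydrogen neighbours.

How high is the climb? The forecaster reasoned that the carbon end of the three-atom partner would rather go to the carbon remote from the carbonyl. It judged the orientation given here to be the less favourable one electronically, so the barrier should lie above that of the usual pairing. The forecaster thought that the chlorine on the carbon becoming quaternary and the position of the alkene within a ring would add to the cost. It reasoned that the carbonyl group would help the orbital interaction and should keep the barrier moderate. For the reaction energy the forecaster argued that two pi bonds trade for two sigma bonds, which should release a lot of energy. It expected the lost conjugation and the fused bicycle to offset this only partly.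

I fix my convention: what follows is electronic energy at ωB97M-V/def2-TZVP on geometries from B3LYP-D3(BJ)/def2-SVP in the gas phase wherever nothing else is named, with each barrier counted from the separated molecules. For this saddle point I take a barrier of 13.5 kcal/mol in electronic energy above the separated molecules at ωB97M-V/def2-TZVP//B3LYP-D3(BJ)/def2-SVP in the gas phase. On the barrier, the blind forecast of 16.0 kcal/mol for the barrier in electronic energy above the separated molecules at ωB97M-V/def2-TZVP//B3LYP-D3(BJ)/def2-SVP in the gas phase was 2.5 kcal/mol too high. Across the whole step the calculation finds a reaction energy in electronic energy between the separate, relaxed molecules of the two sides at ωB97M-V/def2-TZVP//B3LYP-D3(BJ)/def2-SVP in the gas phase that comes to -43.3 kcal/mol. The blind forecast of -42.0 kcal/mol for the reaction energy in electronic energy between the separate, relaxed molecules of the two sides at ωB97M-V/def2-TZVP//B3LYP-D3(BJ)/def2-SVP in the gas phase was 1.3 kcal/mol too high, which counts as a hit.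

Next, the starting point of the count. The two partners form a complex, and from there the same saddle point means a barrier of 20.0 kcal/mol in electronic energy above the complex of the two partners at ωB97M-V/def2-TZVP//B3LYP-D3(BJ)/def2-SVP in the gas phase.

Next, the level, geometries unchanged. Side by side, on the geometries optimised at B3LYP-D3(BJ)/def2-SVP, the saddle point's and those of the minima on both sides, the barrier in electronic energy above the separated molecules in the gas phase comes to 9.8 kcal/mol at B3LYP-D3(BJ)/def2-SVP, 15.6 kcal/mol at B3LYP/6-31G(d), 12.3 kcal/mol at B3LYP-D3(BJ)/def2-TZVP, 16.4 kcal/mol at M06-2X/def2-TZVP and 13.5 kcal/mol at ωB97M-V/def2-TZVP.

The medium comes at the end. For the polar solvent, going from the gas phase to the SMD (solvation model based on density) continuum model of acetonitrile at B3LYP-D3(BJ)/def2-SVP, in electronic energy, raises the barrier, counted from the separated molecules, by 2.0 kcal/mol. For the other one, going from the gas phase to the SMD (solvation model based on density) continuum model of toluene at B3LYP-D3(BJ)/def2-SVP, in electronic energy, raises the barrier, counted from the separated molecules, by 1.5 kcal/mol.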